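Start with the drawings. The furan `CC[c:4]1[cH:6][cH:5][cH:7]o1` carries an ethyl group on C4, next to the ring oxygen, while C7, on the other side of that oxygen, carries only hydrogen. C6 and C5 are the two remaining ring carbons, each with one hydrogen. The partner `CC(=O)/[CH:9]=[CH:2]/Cl` is an alkene whose two ends differ: C9 bears the acetyl group, C2 bears the chlorine, and the two groups are drawn trans across the double bond. With labels the whole step is `CC[c:4]1o[cH:7][cH:5][cH:6]1.CC(=O)/[CH:9]=[CH:2]/Cl>>CC[C@@:4]12O[C@@H:7]([CH:5]=[CH:6]1)[C@H:9](C(C)=O)[C@H:2]2Cl`.

Two bonds form: C4-C2 is a new bond that ties the ethyl-bearing carbon to the chlorine-bearing one, and C7-C9 is a new bond that ties the unsubstituted furan carbon to the acetyl-bearing one. Within the old furan, C4-C6 drops to a single bond, C5-C7 drops to a single bond, and C6-C5 rises to a double bond. In the alkene, C2-C9 drops to a single bond. The product `CC[C@:4]12[CH:6]=[CH:5][C@H:7](O1)[C@H:9](C(C)=O)[C@H:2]2Cl` is a bicycle with the oxygen as a bridge between C4 and C7. At the saddle point the reacting atoms form a ring of six, and the approach located is the exo one, with the enone s-cis.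

How high is the climb to that saddle point, and what does the product give back? For the bookkeeping, barriers are counted from the separated molecules; unless something else is named they are given in electronic energy, in the gas phase, at B3LYP-D3(BJ)/def2-SVP. The geometry's own level yields a barrier of 14.7 kcal/mol in electronic energy above the separated molecules at B3LYP-D3(BJ)/def2-SVP in the gas phase. For the balance across the step, the same level returns a -10.1 kcal/mol reaction energy in electronic energy between the separate, relaxed molecules of the two sides at B3LYP-D3(BJ)/def2-SVP in the gas phase.

A barrier quoted in a paper always comes with a method attached. What do the remaining methods make of this step, each applied to the structures already optimised?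

Take first the same level with its dispersion correction left out. It comes to a barrier of 25.6 kcal/mol in electronic energy above the separated molecules at B3LYP/def2-SVP//B3LYP-D3(BJ)/def2-SVP in the gas phase. Against the starting value, in electronic energy in the gas phase, the change from B3LYP-D3(BJ)/def2-SVP to B3LYP/def2-SVP//B3LYP-D3(BJ)/def2-SVP raises the barrier, counted from the separated molecules, by 10.9 kcal/mol. The balance of the step is then a 0.6 kcal/mol reaction energy in electronic energy between the separate, relaxed molecules of the two sides at B3LYP/def2-SVP//B3LYP-D3(BJ)/def2-SVP in the gas phase.

Next, keep the basis set and change the functional. The result is a barrier of 11.3 kcal/mol in electronic energy above the separated molecules at PBE0-D3(BJ)/def2-SVP//B3LYP-D3(BJ)/def2-SVP in the gas phase. Here in electronic energy in the gas phase, the change from B3LYP-D3(BJ)/def2-SVP to PBE0-D3(BJ)/def2-SVP//B3LYP-D3(BJ)/def2-SVP lowers the barrier, counted from the separated molecules, by 3.5 kcal/mol. The product side stands at a -18.7 kcal/mol reaction energy in electronic energy between the separate, relaxed molecules of the two sides at PBE0-D3(BJ)/def2-SVP//B3LYP-D3(BJ)/def2-SVP in the gas phase.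

Two levels remain, sharing a functional and differing in basis set. One of them has a barrier of 18.3 kcal/mol in electronic energy above the separated molecules at ωB97X-D/6-311+G(d,p)//B3LYP-D3(BJ)/def2-SVP in the gas phase, alongside a -14.5 kcal/mol reaction energy in electronic energy between the separate, relaxed molecules of the two sides at ωB97X-D/6-311+G(d,p)//B3LYP-D3(BJ)/def2-SVP in the gas phase. For this level, in electronic energy in the gas phase, the change from B3LYP-D3(BJ)/def2-SVP to ωB97X-D/6-311+G(d,p)//B3LYP-D3(BJ)/def2-SVP raises the barrier, counted from the separated molecules, by 3.6 kcal/mol. Its companion has a barrier of 21.2 kcal/mol in electronic energy above the separated molecules at ωB97X-D/def2-TZVP//B3LYP-D3(BJ)/def2-SVP in the gas phase, alongside a -10.9 kcal/mol reaction energy in electronic energy between the separate, relaxed molecules of the two sides at ωB97X-D/def2-TZVP//B3LYP-D3(BJ)/def2-SVP in the gas phase. As for the distance from the geometry's own level, in electronic energy in the gas phase, the change from B3LYP-D3(BJ)/def2-SVP to ωB97X-D/def2-TZVP//B3LYP-D3(BJ)/def2-SVP raises the barrier, counted from the separated molecules, by 6.5 kcal/mol.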